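`[CH2:4]=[N+:1]=[N-:3].Fc1c(F)c(F)c([C:5]#[CH:2])c(F)c1F>>Fc1c(F)c(F)c([C:5]2=[CH:2][N:3]=[N:1][CH2:4]2)c(F)c1F`

`[CH2:4]=[N+:1]=[N-:3].Fc1cc(F)cc([C:5]#[CH:2])c1>>Fc1cc(F)cc([C:5]2=[CH:2][N:3]=[N:1][CH2:4]2)c1`

As drawn, from left to right, either reaction is a 1,3-dipolar cycloaddition of a diazo compound to an alkyne.

The single change between the two structures is the aryl group on C5: the pentafluorophenyl member carries a benzene ring with fluorine on all five open positions, and the 3,5-difluorophenyl member carries one with fluorine on the two positions meta to C5 and hydrogen on the two ortho positions and the para position. The other molecule is diazomethane in both members, a chain of three atoms: the methylene carbon C4, the central nitrogen N1 with a formal positive charge, and the terminal nitrogen N3 with a formal negative charge. Each aryl compound is a terminal alkyne, with the aryl group on C5 and a hydrogen on C2. Two bonds form in either reaction, C4-C5 and N3-C2, and no bond breaks as drawn. C4-N1 drops to a single bond, and C5-C2 drops to a double bond. The aryl group is attached directly to C5, an atom that gains a bond, and its fluorines stand on ring carbons outside the reacting atoms. Each product is a neutral five-membered ring running C5, C2, N3, N1, C4, with double bonds between C5 and C2 and between N3 and N1, a methylene group at C4, and the aryl group still on C5.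

A gap is called only where it is larger than 1.0 kcal/mol; the zero of both barriers is the separated molecules; the numbers compared are barriers at B3LYP-D3(BJ)/def2-SVP in the gas phase; the geometries come from B3LYP-D3(BJ)/def2-SVP for both kinds of energy, the harmonic frequencies from the same level; zero-point-corrected means that the zero-point energy of the harmonic vibrations is added to the electronic energy. In electronic energy one finds a barrier of 12.4 kcal/mol for the pentafluorophenyl member and of 14.0 kcal/mol for the 3,5-difluorophenyl member; between the two lies a gap of 1.6 kcal/mol, the pentafluorophenyl member being the lower. The pentafluorophenyl member's barrier stands at 13.8 kcal/mol and the 3,5-difluorophenyl member's at 15.4 kcal/mol in the zero-point-corrected energy, a gap of 1.6 kcal/mol with the pentafluorophenyl member as the lower. The pentafluorophenyl member's barrier moves by +1.4 kcal/mol from electronic energy to the zero-point-corrected energy, the 3,5-difluorophenyl member's by +1.4 kcal/mol; the gap, the 3,5-difluorophenyl member's barrier less the pentafluorophenyl member's, stays at +1.6 kcal/mol: unchanged to the tenth. Over 327 counted pairs, made of 313 reactions of this class, by size, the median move is 1.1 kcal/mol for a barrier and 0.2 kcal/mol for a gap, and eight gaps of ten move by 0.3 kcal/mol or less; of the 226 pairs whose gap is called in electronic energy, the order in the zero-point-corrected energy is the same in 219, the reverse in none and too close to call in 7; this pair is one of those counted. Should a further pair of this class come up, what the gap is in electronic energy serves as the estimate in the zero-point-corrected energy, and eight of ten stay within 0.3 kcal/mol of that; against a gap's 0.2 kcal/mol, a barrier's own median move is 1.1 kcal/mol: twice as much or more; none of these numbers says how accurate the harmonic treatment is. For this pair the gap's move is 0.0 kcal/mol: within the 0.3 kcal/mol that covers eight cases of ten; the pair's order holds: the pentafluorophenyl member has the lower barrier in electronic energy and in the zero-point-corrected energy.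

How often such an estimate holds was counted on some computed cases of the class; for further cases it may hold less often.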